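How high is the barrier of the step `[Br-:3].C#CC[N+:8](C)(C)[CH3:9]>>[Br:3][CH3:9].C#CC[N:8](C)C`, how long are its two changing bonds at the transition state, and what does that transition state look like?

The forecaster pictured bromide reaching C9 from the side opposite N8, with the bond to N8 stretching until the neutral amine left. It reasoned that the amine should be a reasonably good leaving group because the positive charge on N8 would disappear as the bond broke. The forecaster thought the alkyne-bearing chain on N8 would make the amine a somewhat better leaving group and so would lower the barrier a little. It expected bromide to lose some of its stabilisation by the polar medium on reaching the transition state, which would raise the barrier. The forecaster reasoned that these effects would balance out in one committed figure for the barrier. It expected Br3-C9 to be long at the transition state because bromide is large and soft. The breaking bond C9-N8 should be stretched from its normal value. The forecaster reasoned that a step turning an ion pair into two neutral molecules would be close to thermoneutral in the dielectric continuum. It concluded that the transition state should be central.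

Now to the answer itself, starting from the drawing. N8 carries the chain with the alkyne, two unlabelled methyl groups and the methyl carbon C9, and it bears the formal positive charge. Br3-C9 forms and C9-N8 breaks, and the right-hand side shows two neutral molecules.

As drawn, from left to right, this step is a bimolecular nucleophilic substitution at an onium salt by an anion.

Partner A is `[Br-:3]`, which bears Br3, and partner B is `C#CC[N+:8](C)(C)[CH3:9]`, which bears N8 and C9. The path runs in one stage.

Next come the energies of the step, and their convention has to be fixed. The level is ωB97M-V/def2-TZVP//B3LYP-D3(BJ)/ma-def2-SVP (with p functions on hydrogen) in a conductor-like polarizable continuum model of acetonitrile, the energies are given in electronic energy and a barrier is counted from the separated molecules, unless something else is named; the geometries were optimised in that medium too. The balance between the two sides of the step is the natural place to begin. The calculation places a reaction energy of 22.1 kcal/mol in electronic energy between the separate, relaxed molecules of the two sides at ωB97M-V/def2-TZVP//B3LYP-D3(BJ)/ma-def2-SVP (with p functions on hydrogen) in a conductor-like polarizable continuum model of acetonitrile. At this level, and counted between the separate molecules, the step is more uphill than the nearly thermoneutral one that the forecaster expected.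

The height of the climb is what the question asked for. With the saddle point and the minima on both sides kept as optimised at B3LYP-D3(BJ)/ma-def2-SVP (with p functions on hydrogen), the barrier in electronic energy above the separated molecules in a conductor-like polarizable continuum model of acetonitrile comes to 31.0 kcal/mol at B3LYP-D3(BJ)/ma-def2-SVP (with p functions on hydrogen), 34.1 kcal/mol at M06-2X/def2-TZVP, 30.3 kcal/mol at PBE0-D3(BJ)/def2-TZVP, 34.3 kcal/mol at ωB97X-D/def2-TZVP and 32.9 kcal/mol at ωB97M-V/def2-TZVP. The blind forecast of 27.0 kcal/mol for the barrier in electronic energy above the separated molecules at ωB97M-V/def2-TZVP//B3LYP-D3(BJ)/ma-def2-SVP (with p functions on hydrogen) in a conductor-like polarizable continuum model of acetonitrile was 5.9 kcal/mol too low.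

How is that climb made up? It can be divided between the two partners and the contact between them. The 0.0 kcal/mol of electronic energy to distort partner A, the 50.6 kcal/mol of electronic energy to distort partner B and the electronic interaction energy of -19.6 kcal/mol between them add up to the barrier of 31.0 kcal/mol in electronic energy above the separated molecules at B3LYP-D3(BJ)/ma-def2-SVP (with p functions on hydrogen) in a conductor-like polarizable continuum model of acetonitrile.

Which frontier orbitals of the two partners lie closest? The gap from the HOMO of partner B to the LUMO of partner A at B3LYP-D3(BJ)/ma-def2-SVP (with p functions on hydrogen), 8.9 eV, is larger than the gap from the HOMO of partner A to the LUMO of partner B at B3LYP-D3(BJ)/ma-def2-SVP (with p functions on hydrogen), 5.8 eV. The two levels behind the gap from partner A to partner B are the HOMO of partner A at -6.4 eV at B3LYP-D3(BJ)/ma-def2-SVP (with p functions on hydrogen) and the LUMO of partner B at -0.6 eV at B3LYP-D3(BJ)/ma-def2-SVP (with p functions on hydrogen).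

The geometry of the saddle point comes next, one bond at a time. For the forming bond, the optimised structure has a Br3-C9 distance of 2.34 Å at the transition state, set against a Br3-C9 distance of 1.98 Å at the product end of the path. The blind forecast of 2.50 Å for Br3-C9 at the transition state was 0.16 Å too long.

The breaking bond has a C9-N8 distance of 1.50 Å at the reactant end of the path and a C9-N8 distance of 2.22 Å at the transition state. The forecast of 2.10 Å for C9-N8 was 0.12 Å too short, which counts as a hit.

Lengths alone leave open how much bonding each contact still carries, and bond orders address that question. The charges are IAO charges and the bond orders are of Wiberg's kind, in the IAO basis, at B3LYP-D3(BJ)/ma-def2-SVP (with p functions on hydrogen). The computed structure carries Br3-C9 with a bond order of 0.59 at the transition state and C9-N8 with a bond order of 0.30. Charge has moved between the partners as well: partner A has given up 0.47 e of charge at the transition state, and partner B has taken up 0.47 e of charge at the transition state.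

What remains is how far the bonds have come. Br3-C9 has made 60% of its change in bond order at the transition state, and C9-N8 has made 69% of its change in bond order. The two forming and breaking bonds have made 65% of their change in bond order on average. As for the look of the saddle point, the blind forecast that the transition state would be central does not hold: the transition state is late.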